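Question: how far does the barrier of this step differ from level to level when the geometries stay the same?

In `CC(C)[c:6]1nc[cH:4][n:5][n:2]1.c1coc([C:3]#[CH:1])c1>>CC(C)[c:6]1nc[cH:4][cH:1][c:3]1-c1ccco1.[N:5]#[N:2]`, the isopropyl group sits on C6, which stands between N2 and a further ring nitrogen. C4 carries a hydrogen and is bonded to N5, and N5 is bonded to N2. On the alkyne, C3 carries the furan ring and C1 carries a hydrogen. Two bonds form, C6-C3 and C4-C1, and two break, C6-N2 and N5-C4. N2 and N5 leave as `N#N`, while C3 and C1 stay in the new six-membered ring of `CC(C)[c:6]1nc[cH:4][cH:1][c:3]1-c1ccco1`, with the furan ring on C3 next to the isopropyl group on C6.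

The step drawn here, read from left to right, is a Diels-Alder reaction of a triazine or pyridazine with an alkyne in which dinitrogen leaves in the same kinetic step. From the saddle point the path followed at this level leads down to the aromatic ring and dinitrogen and passes the bicyclic adduct's geometry without stopping at a minimum.

The saddle point and the minima on both sides were optimised at B3LYP-D3(BJ)/def2-SVP in gas phase. Every other level in this answer is a single point on those geometries. What does going to each of those levels do to the barrier, and how high is the barrier at each? For what comes next, unless something else is named, an energy here is an electronic energy at B3LYP-D3(BJ)/def2-SVP in the gas phase and a barrier is counted from the separated molecules.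

The answer takes one functional at a time, and one basis set after another within it. Going from B3LYP-D3(BJ)/def2-SVP to B3LYP/6-31G(d)//B3LYP-D3(BJ)/def2-SVP, in electronic energy in the gas phase, raises the barrier, counted from the separated molecules, by 9.6 kcal/mol. The next level carries the same basis set, and there going from B3LYP-D3(BJ)/def2-SVP to B3LYP-D3(BJ)/6-31G(d)//B3LYP-D3(BJ)/def2-SVP, in electronic energy in the gas phase, lowers the barrier, counted from the separated molecules, by 1.2 kcal/mol. With the other functional, on the basis set of the geometry's own level, going from B3LYP-D3(BJ)/def2-SVP to PBE0-D3(BJ)/def2-SVP//B3LYP-D3(BJ)/def2-SVP, in electronic energy in the gas phase, lowers the barrier, counted from the separated molecules, by 2.6 kcal/mol. The last level keeps that functional and changes the basis set, and going from B3LYP-D3(BJ)/def2-SVP to PBE0-D3(BJ)/def2-TZVP//B3LYP-D3(BJ)/def2-SVP, in electronic energy in the gas phase, moves the barrier, counted from the separated molecules, by 0.6 kcal/mol: the two values count as about the same.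

Set out level by level in that order, the barrier in electronic energy above the separated molecules in the gas phase, always with the saddle point and the minima on both sides as optimised at B3LYP-D3(BJ)/def2-SVP, comes to 18.9 kcal/mol at B3LYP-D3(BJ)/def2-SVP, 28.5 kcal/mol at B3LYP/6-31G(d), 17.7 kcal/mol at B3LYP-D3(BJ)/6-31G(d), 16.3 kcal/mol at PBE0-D3(BJ)/def2-SVP and 19.5 kcal/mol at PBE0-D3(BJ)/def2-TZVP.

That leaves the two ends of the step: how do the separate molecules of the two sides stand at each level? For the step as drawn, the calculation finds a -97.1 kcal/mol reaction energy at B3LYP-D3(BJ)/def2-SVP in the gas phase, in electronic energy, between the separate, relaxed molecules of the two sides. Next come a -92.2 kcal/mol reaction energy at B3LYP/6-31G(d)//B3LYP-D3(BJ)/def2-SVP in the gas phase, in electronic energy, between the separate, relaxed molecules of the two sides and a -97.3 kcal/mol reaction energy at B3LYP-D3(BJ)/6-31G(d)//B3LYP-D3(BJ)/def2-SVP in the gas phase, in electronic energy, between the separate, relaxed molecules of the two sides. The remaining two are a -98.9 kcal/mol reaction energy at PBE0-D3(BJ)/def2-SVP//B3LYP-D3(BJ)/def2-SVP in the gas phase, in electronic energy, between the separate, relaxed molecules of the two sides and a -97.1 kcal/mol reaction energy at PBE0-D3(BJ)/def2-TZVP//B3LYP-D3(BJ)/def2-SVP in the gas phase, in electronic energy, between the separate, relaxed molecules of the two sides.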